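If the group on one benzene ring is swapped seven ways, does the barrier for carrying that ring from oxygen to sulfur change at all, and does anything else change along with it?

What has to be known before any number can mean something? The structures come first, and one member serves for all: `C[C:7](=[S:9])[O:5][c:4]1cccc(-c2ccc(C#N)cc2)c1>>C[C:7]([S:9][c:4]1cccc(-c2ccc(C#N)cc2)c1)=[O:5]`. Read the drawing from left to right. C4 is the ring carbon that changes partner: C4-O5 breaks and C4-S9 forms. In the reactant, O5 and S9 are both bonded to C7, and C7 also bears a methyl group. Between the two drawn structures, O5-C7 rises to a double bond and C7-S9 drops to a single bond. The same atoms take part in all seven members, and the same labels serve for each.

Then what actually varies? One group, and it never touches the reacting atoms. In every member it stands on a carbon of the ring that holds C4, with one ring carbon between that position and C4. Six members carry a second benzene ring there, and the seven fall into groups as drawn. In the 4-cyanophenyl and 4-nitrophenyl members, the second ring has its one substituent on the carbon opposite the link between the rings. In the 3-cyanophenyl and 3-chlorophenyl members, one ring carbon separates the substituent from the carbon of the link. The 2-fluorophenyl member, `C[C:7](=[S:9])[O:5][c:4]1cccc(-c2ccccc2F)c1`, has its fluorine on the carbon next to the link. The pentafluorophenyl member has fluorine on all five free carbons of its second ring. The trimethylsilyl member, `C[C:7](=[S:9])[O:5][c:4]1cccc([Si](C)(C)C)c1`, has no second ring at all: a silicon atom with three methyl groups is bonded directly to the ring that holds C4.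

Does a change of that kind, placed outside the reacting atoms, reach the barrier? Does the place of a substituent on the second ring count, or the number of fluorines, or the swap of a ring for silicon? Those questions need energies, and energies need terms: here the level is ωB97M-V/def2-TZVP//B3LYP-D3(BJ)/def2-SVP in the gas phase, energies are told in electronic energy and a barrier is measured from the reactant at its lowest located minimum, save where something else is named. Now the height of the climb, for every member at once. In rising order of the barrier in electronic energy above the reactant at its lowest located minimum at ωB97M-V/def2-TZVP//B3LYP-D3(BJ)/def2-SVP in the gas phase: the 4-nitrophenyl member, 43.2 kcal/mol, and the 3-cyanophenyl member, 43.4 kcal/mol, and the 4-cyanophenyl member, 43.4 kcal/mol, and the pentafluorophenyl member, 43.4 kcal/mol, and the 3-chlorophenyl member, 43.7 kcal/mol, and the trimethylsilyl member, 43.9 kcal/mol, and the 2-fluorophenyl member, 44.0 kcal/mol, about the same.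

A careful reader wants the width of that spread as one number before reading anything into the sequence. The seven barriers span a range of 0.8 kcal/mol between the lowest and the highest value of the barrier in electronic energy above the reactant at its lowest located minimum at ωB97M-V/def2-TZVP//B3LYP-D3(BJ)/def2-SVP in the gas phase in the series. Does the width depend on which energies are used? The energies of the geometry step can be asked the same question. The series there spans a range of 0.9 kcal/mol between the lowest and the highest value of the barrier in electronic energy above the reactant at its lowest located minimum at B3LYP-D3(BJ)/def2-SVP in the gas phase in the series.

Which other quantity can be laid beside the barriers? The simplest needs no knowledge of the path, only its two ends. As drawn, the product holds a carbon-oxygen double bond and a bond from the ring to sulfur, where the reactant held a carbon-sulfur double bond and a bond from the ring to oxygen. How much energy separates the two ends, member by member? In rising order of the reaction energy in electronic energy between the reactant and the product, each at its lowest located minimum at ωB97M-V/def2-TZVP//B3LYP-D3(BJ)/def2-SVP in the gas phase: the 3-cyanophenyl member, -12.6 kcal/mol, and the 4-cyanophenyl member, -12.6 kcal/mol, and the 4-nitrophenyl member, -12.6 kcal/mol, and the 2-fluorophenyl member, -12.4 kcal/mol, and the 3-chlorophenyl member, -12.3 kcal/mol, and the pentafluorophenyl member, -12.0 kcal/mol, and the trimethylsilyl member, -12.0 kcal/mol, about the same.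

Two end points leave the saddle point itself undescribed. What does the structure at the top look like, and does it differ between members from separate groups? Distances are the plainest thing to ask for. One optimised structure has lengths of 2.29 Å for C4-S9 and 1.86 Å for C4-O5 at the transition state of the 4-nitrophenyl member. Another, with its fluorine beside the link, has lengths of 2.30 Å for C4-S9 and 1.88 Å for C4-O5 at the transition state of the 2-fluorophenyl member. The member with silicon in place of a second ring has lengths of 2.31 Å for C4-S9 and 1.88 Å for C4-O5 at the transition state of the trimethylsilyl member.

A distance alone leaves open how much of each bond is made or lost. What has to be defined before that can be asked? Here, bond orders are Wiberg bond orders in the IAO basis, at B3LYP-D3(BJ)/def2-SVP. How far has each of the two bonds travelled? Take the silicon member again: C4-S9 has covered 51% of the way to its product bond order at the transition state of the trimethylsilyl member, and C4-O5 has covered 56% of the way to its product bond order. Then take the member with the most heavily substituted second ring as drawn: C4-S9 has covered 53% of the way to its product bond order at the transition state of the pentafluorophenyl member, and C4-O5 has covered 54% of the way to its product bond order.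

Is one bond out in front of the other, or do the new bond and the old one move as a pair? C4-O5 and C4-S9 are about equally far along at the transition state of the trimethylsilyl member, and at the transition state of the pentafluorophenyl member, C4-O5 and C4-S9 are about equally far along. One last question remains: where on the path between reactant and product does the saddle point stand across the series? The calculation places it plainly: the transition state is central in all seven members.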